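A: Every bond stays in place on both sides of this step, and the start and the end carry one and the same drawing.

`[CH2:2]([C:4]1([CH2:1]C(=O)NO)[CH2:7][CH2:5][NH:9][CH2:8][CH2:6]1)S(=O)(c1ccc(cc1)OCc1cc(C)nc2ccccc12)=O`

B: The moving part runs C7-C5-N9-C8-C6-C4, and C4 is bonded back to C7. C4 also carries the sulfonylmethyl arm through C2 and the hydroxamic acid arm through C1.

A: Geometries and energies are those of OrbMol v2, which is a neural network potential.

B: Now to the event itself. What happens here is a piperidine ring leaving its chair.

A: Where do the groups stand? H9 on N9 is axial, C2 on C4 is axial and C1 on C4 is equatorial in the starting chair. A chair with an axial group need not be the lower of the ring's two chairs.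

B: The forecaster began from the picture of cyclohexane, where a chair climbs over a crest to reach a twist-boat sitting well above it. Putting N9 in place of a ring carbon, with only H9 and a lone pair on it, was taken to trim both the crest and the end form a little, because flexibility at that atom comes cheap. The quaternary C4 weighed most: the sulfonylmethyl arm, axial through C2, rubbed against axial hydrogens of the ring, and leaving the chair relieved part of that crowding and favoured the end form. Having both arms on C4 was thought to make the eclipsing near that atom costlier at the crest, which offset part of the gain in the barrier. H9 counted for little, as it pointed away from C2 and had few neighbours. The hydroxamic acid arm might reach toward the lone pair on N9 once the fold brought C4 and N9 together, but that hydrogen bond needed the arm reorganised and earned only modest credit. The forecaster therefore settled on a barrier slightly under that of the parent ring and an end form clearly above the start.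

A: What shape does the calculation give? From the chair the ring passes to a twist-boat. At the saddle point the ring's puckering amplitude comes to 0.57 Å; it is 0.53 Å in the chair and 0.77 Å in the twist-boat. The angle sum at N9 goes from about 330° in the chair to 349° in the transition structure and to about 335° in the twist-boat.

B: The potential stands in for ωB97M-V/def2-TZVPD.

A: What about the energies?

B: Gas-phase electronic energy is meant, measured from the first minimum. The step carries a barrier of 9.1 kcal/mol. The path began from a single starting conformer. The step ends 3.7 kcal/mol above its start. The twist-boat faces a return barrier of 5.4 kcal/mol.

A: How did the forecast fare? The guess for the barrier, 9.5 kcal/mol, was 0.4 kcal/mol too high. For end minus start the forecast came to 4.2 kcal/mol, 0.5 kcal/mol too high.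

B: The inverted chair lies beyond this step and was left out.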